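Notes to self: reacting atoms first. In `C[C:5](=[CH2:4])[C:8](C)=[O:1].C1C[CH:7]=[CH:6]O1>>C[C:5]1=[C:8](C)[O:1][C@H:7]2CCO[C@H:6]2[CH2:4]1`, one methyl group sits on C5 and another on C8, while C4 is a bare methylene end. As drawn, from left to right, this step is a hetero-Diels-Alder reaction of a heterodiene with an alkene.

On the left, `[CH2:4]=[C:5](C)[C:8](C)=[O:1]` is an open-chain unsaturated ketone: O1 is the carbonyl oxygen on C8, and C8 is bonded to C5, which carries the methylene C4 through a double bond. The other partner, `[CH:7]1=[CH:6]OCC1`, is a five-membered cyclic enol ether with its double bond between C6 and C7. C6 is bonded to the ring oxygen, C7 to a ring methylene, and each of the two carries one hydrogen.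

On the right, `C[C:5]1=[C:8](C)[O:1][C@H:7]2CCO[C@H:6]2[CH2:4]1` is a single bicyclic molecule: a new six-membered ring of O1, C8, C5, C4, C6 and C7, fused to the five-membered ring at C6 and C7. Two bonds form, and these are the new bonds C4-C6 and O1-C7. C8-O1 drops to a single bond, C4-C5 drops to a single bond, and C6-C7 drops to a single bond. C5-C8 rises to a double bond. C6 and C7 are stereocentres in the product, each drawn with its configuration.

Reaction energies are differences between the separate, relaxed molecules of the two sides; all energies are electronic energies in the gas phase; only the level of the energy changes: the geometries are those of B3LYP-D3(BJ)/def2-SVP. At B3LYP-D3(BJ)/def2-SVP this step's reaction energy is -27.8 kcal/mol; at B3LYP-D3(BJ)/def2-TZVP it is -20.2 kcal/mol: the reaction energy shifts by +7.6 kcal/mol. Within the class, over 174 counted steps, the median shift is +7.1 kcal/mol, with eight of ten between +6.6 kcal/mol and +7.9 kcal/mol; this step is among those counted and lies inside that span. On a further step of the class, add 7.1 kcal/mol to its reaction energy at B3LYP-D3(BJ)/def2-SVP to estimate the one at B3LYP-D3(BJ)/def2-TZVP, give or take 0.8 kcal/mol (how far the span above reaches from its median); it is the shift's spread that the margin measures: how near either level comes to the true value is another matter. This step by the rule: -27.8 kcal/mol plus 7.1 kcal/mol comes to -20.7 kcal/mol; at B3LYP-D3(BJ)/def2-TZVP the calculation gives -20.2 kcal/mol; 0.5 kcal/mol apart, inside the margin.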